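`Clc1cccc(/[CH:3]=[S+:5]/[O-:8])c1.FC(F)(F)[C:6]#[CH:2]>>FC(F)(F)[C:6]1=[CH:2][C@H:3](c2cccc(Cl)c2)[S:5][O:8]1`

`CC(C)/[CH:3]=[S+:5]/[O-:8].FC(F)(F)[C:6]#[CH:2]>>CC(C)[C@H:3]1[S:5][O:8][C:6](C(F)(F)F)=[CH:2]1`

The two reactions shown share their class: either one, taken from left to right as drawn, is a 1,3-dipolar cycloaddition of a sulfine (a thiocarbonyl oxide) to an alkyne.

Both the 3-chlorophenyl member and the isopropyl member take the same alkyne on the left-hand side, with a triple bond C2-C6, a trifluoromethyl group on C6 and a hydrogen on C2. Beside it stands a sulfine: C3 carries one hydrogen and is double-bonded to S5, and S5, with a formal positive charge, is bonded to O8, with a formal negative charge. The right-hand side of each reaction is one molecule without formal charges, a five-membered ring of C3, S5, O8, C6 and C2. It has two bonds that the left-hand side lacks: C3-C2 forms, and O8-C6 forms. C3-S5 drops to a single bond, and C2-C6 is drawn as a double bond in the ring. No pair of atoms bonded on the left-hand side is unbonded on the right-hand side.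

The one group that is changed is the group on C3: a 3-chlorophenyl group in the 3-chlorophenyl member, an isopropyl group in the isopropyl member. On the left-hand side it stands directly on C3, an atom of the double bond to S5. On the right-hand side it stands on C3 again, a ring carbon bonded to S5 and C2, and so on an atom whose bonds change. The chlorine of the 3-chlorophenyl member lies further off, on the benzene ring, at the meta position to the ring carbon attached to C3.

Lower means further towards the negative; at 1.0 kcal/mol or less apart, two reaction energies are too close to call; gas phase and electronic energy are common to the four reaction energies; at neither level is a structure relaxed again: reactants and products stand as optimised at B3LYP-D3(BJ)/def2-SVP; either member's reaction energy is a difference between the separate, relaxed molecules of the two sides: right-hand side less left-hand side.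

For the reaction energy at B3LYP-D3(BJ)/def2-SVP the calculation returns -66.0 kcal/mol for the 3-chlorophenyl member and -70.5 kcal/mol for the isopropyl member, so that the isopropyl member lies 4.5 kcal/mol lower.

The 3-chlorophenyl member's reaction energy at ωB97M-V/def2-TZVP amounts to -56.4 kcal/mol, the isopropyl member's to -57.6 kcal/mol, so that the isopropyl member lies 1.2 kcal/mol lower.

The isopropyl member's reaction energy less the 3-chlorophenyl member's equals the energy of an exchange on paper, in which the isopropyl member's reaction runs forwards and the 3-chlorophenyl member's backwards.

The 3-chlorophenyl member's reaction energy shifts by +9.6 kcal/mol between B3LYP-D3(BJ)/def2-SVP and ωB97M-V/def2-TZVP; the isopropyl member's shifts by +12.9 kcal/mol: the difference goes from -4.5 kcal/mol to -1.2 kcal/mol, a change of 3.3 kcal/mol.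

Within the class (566 counted pairs from 461 reactions), by size, reaction energies shift by 11.6 kcal/mol in the median and differences change by 0.6 kcal/mol; eight in ten differences change by no more than 1.8 kcal/mol; 435 pairs can be ranked at B3LYP-D3(BJ)/def2-SVP, and at ωB97M-V/def2-TZVP the ranking is unchanged in 374, reversed in none and lost, as too close, in 61; this pair is part of that count.

For a pair of the class that was not counted, the difference at B3LYP-D3(BJ)/def2-SVP is kept as the estimate at ωB97M-V/def2-TZVP, with 1.8 kcal/mol either way covering eight cases out of ten; the lower member stays the lower in 374 of 435 pairs that can be ranked; the 0.6 kcal/mol of a difference compares with 11.6 kcal/mol for a reaction energy on its own: at least double; the accuracy of either level is not what these counts test.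

For this pair the rule is off by 3.3 kcal/mol, a miss outside the 1.8 kcal/mol that covers eight pairs in ten; the ranking is the same both times: the isopropyl member lies lower at B3LYP-D3(BJ)/def2-SVP and at ωB97M-V/def2-TZVP.

How often such an estimate holds was counted on some computed cases of the class; for further cases it may hold less often.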